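In `CC(=O)OC[C:9](=O)[O:7]/[CH:6]=[N:8]/C>>CC(=O)OC[C:9](=O)[N:8](C)[CH:6]=[O:7]`, the reacting atoms on the left side form a four-atom chain: the carbonyl carbon C9, the oxygen O7, the methine carbon C6 and the nitrogen N8. The step drawn here, read from left to right, is a Mumm rearrangement. The reactant, `C/[N:8]=[CH:6]/[O:7][C:9](=O)COC(C)=O`, is an open-chain molecule in which C9 bears a doubly bonded oxygen and an acetoxymethyl group, C6 bears a hydrogen, and N8 bears a methyl group. C6 is doubly bonded to N8, and across that double bond O7 and the methyl group stand trans as drawn. The product, `CC(=O)OC[C:9](=O)[N:8](C)[CH:6]=[O:7]`, is an open-chain imide: N8 is singly bonded to the two carbonyl carbons C9 and C6, and C6, which carries the hydrogen, is a formyl carbon. The two molecules are isomers, with the same atoms on both sides. The new bond on the product side is N8-C9, which joins the two ends of the chain. The bond that is gone is O7-C9, which leaves O7 attached to C6 alone. C6-O7 rises to a double bond, and C6-N8 drops to a single bond. A single level serves throughout, B3LYP-D3(BJ)/def2-SVP in the gas phase, for geometries and harmonic frequencies too; throughout this class one molecule becomes another; both reaction energies are taken between the reactant and the product, each at its lowest located minimum, the reactant side's energy being taken off the product side's. This step has an electronic reaction energy of -19.3 kcal/mol; with zero-point energy it stands at -18.6 kcal/mol: a correction of +0.7 kcal/mol. Zero-point energy is what vibrations hold even at absolute zero; the number of molecules stays the same, so no free motion is traded for vibration: the correction comes from vibrations that have grown stiffer or softer. For the 14,077 computed steps of whatever class in which one molecule becomes another, the largest with 26 non-hydrogen atoms, the middle one of the corrections is 0.0 kcal/mol; four in five stay between -0.9 kcal/mol and +1.8 kcal/mol; so a step of no known class is estimated by its electronic reaction energy unchanged, with 1.8 kcal/mol as the margin. Set apart as this class, 147 counted steps show a median correction of +0.9 kcal/mol, with +0.4 kcal/mol to +1.1 kcal/mol for four in five; the step told here stands inside that range. On a further step of the class the estimate of the reaction energy with zero-point energy is its electronic reaction energy plus 0.9 kcal/mol, give or take 0.5 kcal/mol (how far that range reaches from its median); both margins are on the correction between the two kinds of energy, neither on the level's own error. Here the rule by the count of molecules leaves -19.3 kcal/mol as it stands, and the calculation gives -18.6 kcal/mol: a gap of 0.7 kcal/mol, inside that rule's margin of 1.8 kcal/mol. By the class's median, -19.3 kcal/mol plus 0.9 kcal/mol, the estimate for this step is -18.4 kcal/mol: a gap of 0.2 kcal/mol to the computed -18.6 kcal/mol, inside the class's margin of 0.5 kcal/mol; here the class's rule comes nearer.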